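On seeing the two structures, the forecaster thought of a shift of one carbon from one end of a double bond to the other. Let us put them on the board: the reactant `C/N=[C:3](N)/[C:5](=[C:4](\C)N)[NH2:1]` and the product `C/N=[C:3](\N)[C:4](C)(N)[C-:5]=[NH2+:1]`. In the reactant C3, the carbon that bears the methylimino group and an amino group, is bonded to C5. C5 carries the amino nitrogen N1 and is drawn with a double bond to C4, which bears a methyl group and another amino group. In the product C3 is attached to C4. So C3-C4 forms and C3-C5 breaks, and the three carbons make up a ring of three atoms at the saddle point. As drawn, the product has a negative formal charge on C5 and a positive one on N1.

We go on with the forecast. The forecaster reasoned that the product is a charge-separated, carbene-like species of high energy with nothing around it to steady the charges. It reasoned that the step should therefore cost a great deal of energy. The forecaster thought that the migrating carbon could get some support from its imine nitrogen while bridging, and that the amino group on C4 would work against the attack. The forecaster concluded that the barrier would be very high. The forecaster argued that a product lying high above the reactant should give a transition state like the product. It pictured C3 over the former double bond and leaning toward C4, with the new bond expected to be largely made and the old one expected to be the more stretched of the two.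

Now we turn to the calculation, and we take the geometry of the three-membered ring before anything else. The calculation gives lengths of 1.88 Å for C3-C4 and 1.83 Å for C3-C5 at the transition state. To judge how much bonding stands behind these distances we need a definition: bond orders are Wiberg bond orders in the IAO basis and charges are IAO charges, at B3LYP-D3(BJ)/def2-SVP on the data set's geometries. With that, the saddle point shows a bond order of 0.46 for C3-C4 at the transition state and a bond order of 0.51 for C3-C5. On how far each has come: C3-C4 has made 49% of its change in bond order, and C3-C5 has made 51% of its change in bond order. The two bonds from C5 to its other neighbours come out with a bond order of 1.32 for C5-N1 and a bond order of 1.22 for C5-C4.

For the energies we fix the convention: barriers are counted from the reactant as the data set optimised it on its own; unless something else is named they are given in electronic energy, in the gas phase, at B3LYP-D3/TZVP. The energies are the RGD1 data set's own, at B3LYP-D3/TZVP; the set assigned the saddle point to this reaction with a trained classifier and reports no path followed from it at a DFT level; bond orders and charges are ours, at B3LYP-D3(BJ)/def2-SVP on the data set's geometries. For the forward direction the calculation gives a barrier of 60.7 kcal/mol in electronic energy at B3LYP-D3/TZVP in the gas phase (above the reactant as the data set optimised it on its own). Between the two sides it gives a reaction energy of 31.9 kcal/mol in electronic energy at B3LYP-D3/TZVP in the gas phase (between the molecules of the two sides, each as the data set optimised it on its own). For the way back that leaves a 28.8 kcal/mol reverse barrier in electronic energy at B3LYP-D3/TZVP in the gas phase (above the product as the data set optimised it on its own).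

We go through the items one at a time. On the forming bond: the blind forecast of 1.90 Å for C3-C4 at the transition state came out 0.02 Å too long, which counts as a hit. On the breaking bond: the forecast of 2.05 Å for C3-C5 came out 0.22 Å too long. On the look of the saddle point: the blind forecast that the transition state would be late does not hold: the transition state is central. On the height of the barrier: the blind forecast of 52.0 kcal/mol for the barrier in electronic energy at B3LYP-D3/TZVP in the gas phase (above the reactant as the data set optimised it on its own) came out 8.7 kcal/mol too low.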